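How high is the barrier for this step, and what does its transition state look like: `C/[N+:3]([CH2-:2])=[CH:6]\C.COC(=O)CC[C:9]#[CH:7]>>COC(=O)CC[C:9]1=[CH:7][C@@H:6](C)[N:3](C)[CH2:2]1`?

On seeing the structures, the forecaster reasoned that the triple bond would get no help from the ester group two methylene groups away. Let us set out what is drawn before following that thought further.

The step drawn here, read from left to right, is a 1,3-dipolar cycloaddition of an azomethine ylide to an alkyne.

Partner A is `[CH2-:2]/[N+:3](C)=[CH:6]/C`, which bears C2, N3 and C6, and partner B is `[CH:7]#[C:9]CCC(=O)OC`, which bears C7 and C9.

Read off the drawing, C6-C7 and C2-C9 are the two bonds that form, C6-N3 drops to a single bond, and C7-C9 ends as a double bond. The new ring holds five atoms: C2, N3, C6, C7 and C9. N3 and C6 each keep a methyl group, and C9 keeps the chain that ends in the ester group.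

Now back to the forecaster, who had only these structures to go on. The forecaster reasoned that partner A would be a strong nucleophile, while the empty orbital of partner B would lie rather high. The forecaster judged the barrier by setting one of these thoughts against the other.

For the two new bonds, it argued from their ends. The forecaster reasoned that C2 would be the better nucleophile, as the more carbanionic end of partner A, and that C9 would be the better site for its attack. The forecaster expected C2-C9 to be the shorter of the two at the transition state, and it thought that the methyl group on C6 would add a cost to C6-C7. It also assumed that C7 would be the less polarized carbon. For the overall look, the forecaster concluded that a five-membered ring closing with a strong release of energy should have an early transition state, with the new bonds only partly developed.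

Now let us open the calculation, beginning with the geometry. The optimised transition state has a C6-C7 distance of 2.51 Å at the transition state. The forecast of 2.45 Å for C6-C7 is 0.06 Å shorter than the calculated value and counts as a hit. Its partner bond stands at a C2-C9 distance of 2.60 Å. The forecast of 2.20 Å for C2-C9 is 0.40 Å shorter than the calculated value. Side by side, C6-C7 at the transition state, 2.51 Å, is shorter than C2-C9, 2.60 Å. The blind forecast that C2-C9 would be the shorter of the two does not hold. For scale, the product end of the path has a C6-C7 distance of 1.52 Å at the product end of the path and a C2-C9 distance of 1.52 Å.

Distances alone give only part of the picture, so we turn to electrons. Charges are IAO charges and bond orders are Wiberg bond orders in the IAO basis, at B3LYP-D3(BJ)/def2-SVP. The two new bonds show C6-C7 with a bond order of 0.18 at the transition state and C2-C9 with a bond order of 0.17. The bonds already present in the partners show C6-N3 with a bond order of 1.37, C7-C9 with a bond order of 2.67 and C2-N3 with a bond order of 1.32. On average the two forming bonds stand at 18% of their change in bond order. The blind forecast that the transition state would be early holds: the transition state is early. Next, how do the two new bonds relate along the way? Along the path the bonds change in one stage, and along the path C6-C7 and C2-C9 change together. The saddle point has a synchronicity of 0.99 at the transition state. Charge moves between the partners as well: partner A has given up 0.12 e of charge at the transition state, and partner B has taken up 0.12 e of charge at the transition state.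

That leaves the energies. Unless something else is named, barriers are counted from the complex of the two partners and given in electronic energy with zero-point energy, in the gas phase, at ωB97M-V/def2-TZVP//B3LYP-D3(BJ)/def2-SVP. Bending the partners into their transition state shapes has a price: the electronic distortion energy of partner B at B3LYP-D3(BJ)/def2-SVP in the gas phase, 6.8 kcal/mol, is larger than that of partner A, 3.5 kcal/mol. Against that price stands an electronic interaction energy of -16.3 kcal/mol between the two distorted partners at the transition state at B3LYP-D3(BJ)/def2-SVP in the gas phase. Across the whole step, the calculation gives a -75.8 kcal/mol reaction energy at ωB97M-V/def2-TZVP//B3LYP-D3(BJ)/def2-SVP in the gas phase, in electronic energy with zero-point energy, between the minima at the two ends of the path. The height you asked about is a 4.7 kcal/mol barrier at ωB97M-V/def2-TZVP//B3LYP-D3(BJ)/def2-SVP in the gas phase, in electronic energy with zero-point energy, above the complex of the two partners. The blind forecast of 18.0 kcal/mol for the barrier in electronic energy with zero-point energy above the complex of the two partners at ωB97M-V/def2-TZVP//B3LYP-D3(BJ)/def2-SVP in the gas phase lies 13.3 kcal/mol over the calculated value.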